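`Br[C:8]#[N+:1][O-:6].C[C:5](C)=[CH:7]C=O>>C[C:5]1(C)[C:8](Br)=[N:1][O:6][C@H:7]1C=O`

`Br[C:8]#[N+:1][O-:6].CC(=O)OC[CH:7]=[C:5](C)C>>CC(=O)OC[C@@H:7]1[O:6][N:1]=[C:8](Br)[C:5]1(C)C`

The pair shown is made of two reactions of a single class: from left to right as drawn, a 1,3-dipolar cycloaddition of a nitrile oxide to an alkene each time.

What stays the same in both reactions is one partner on the left-hand side: a nitrile oxide with bromine on C8 and the atoms in the sequence C8, N1, O6, carrying a positive formal charge on N1 and a negative one on O6. The second molecule on the left-hand side of each member is an alkene with the double bond C5-C7, two methyl groups on C5, and on C7 one hydrogen and the varied group. The right-hand side of each reaction is a single molecule, with a ring of five atoms made up of C5, C8, N1, O6 and C7. That ring holds two new bonds, C8-C5 and O6-C7. C8-N1, a triple bond on the left-hand side, is a double bond on the right-hand side, C5-C7 drops to a single bond, and both formal charges are gone. The one group that is changed stands on C7: a formyl group in the formyl member, an acetoxymethyl group in the acetoxymethyl member. C7 is an atom whose bonds change, so on each side the group is attached directly to such an atom. In the formyl member the carbonyl carbon is the atom bonded to C7. In the acetoxymethyl member a methylene carbon holds that place, and the ester atoms lie further off.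

Structures are not part of the comparison: reactants and products are those of B3LYP-D3(BJ)/def2-SVP, and so are the harmonic frequencies; reaction energies are ranked with their signs, the more negative being the lower, and not ranked at 1.0 kcal/mol or less apart; what is compared throughout is the reaction energy at B3LYP-D3(BJ)/def2-SVP in the gas phase; either member's reaction energy is a difference between the separate, relaxed molecules of the two sides: right-hand side less left-hand side; the conditions behind a free energy are an ideal gas at 1 atm for each molecule, and 298.15 K; two molecules end as one in both reactions: translation and rotation are given up for vibration, a loss of entropy that the free energy counts and the electronic energy does not.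

For the reaction energy in electronic energy the calculation returns -43.3 kcal/mol for the formyl member and -50.6 kcal/mol for the acetoxymethyl member: the acetoxymethyl member is lower in reaction energy by 7.3 kcal/mol.

In free energy the reaction energy of the formyl member is -26.6 kcal/mol and that of the acetoxymethyl member -32.8 kcal/mol; the difference comes to 6.2 kcal/mol, and the lower value belongs to the acetoxymethyl member.

On paper, the acetoxymethyl member's reaction forwards and the formyl member's backwards add up to an exchange, whose energy is the acetoxymethyl member's reaction energy less the formyl member's.

As the kind of energy changes, the formyl member's reaction energy shifts by +16.7 kcal/mol, the acetoxymethyl member's by +17.8 kcal/mol; with its sign, the difference is -7.3 kcal/mol before and -6.2 kcal/mol after the change, 1.1 kcal/mol apart.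

From 961 reactions of this class 865 pairs were formed and counted: the median shift of a reaction energy is 17.2 kcal/mol in size, the median change of a difference 0.5 kcal/mol; eight in ten differences change by 1.0 kcal/mol or less; ranking is possible in electronic energy for 624 pairs: in free energy the ranking comes out the same in 553, opposite in none, too close to call in 71; this pair is part of that count.

Given a further pair from this class, no correction is applied: the difference in electronic energy is taken over in free energy, and eight times out of ten that misses by 1.0 kcal/mol or less; of the 624 ranked pairs the ranking survives in 553; the 0.5 kcal/mol of a difference compares with 17.2 kcal/mol for a reaction energy on its own: at least double; what is measured is the change of the kind of energy, not the error of the harmonic treatment.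

This pair: a change of 1.1 kcal/mol in the difference, outside the 1.0 kcal/mol that covers eight pairs in ten; in electronic energy as in free energy, the lower reaction energy belongs to the acetoxymethyl member.

How often such an estimate holds was counted on some computed cases of the class; for further cases it may hold less often.

With the geometries unchanged, a better level, ωB97M-V/def2-TZVP, gives electronic reaction energies of -53.5 kcal/mol for the formyl member and -58.3 kcal/mol for the acetoxymethyl member.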